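Student: How high is the barrier for opening this ring while a hydrogen moves across, and how close does a guess from the drawings alone come?

Tutor: Begin with what the forecaster could see. It had the two drawings, `C[c:4]1co[n:1][cH:9]1` and `C/[CH:4]=C/O[N+:1]#[C-:9]`, the list of bonds that change, and the method to be used. It had no energy, no distance and no geometry of the saddle point. The drawings themselves say a good deal. The reactant is a five-membered ring holding O, N1, C9, C4 and one further carbon, with a methyl group on C4 and H9 on C9. In the product the ring is open. C4-C9 breaks, C9-H9 breaks, and C4-H9 forms, so H9 moves to the neighbouring carbon. C9 keeps N1 as its only neighbour and is drawn with a formal negative charge next to a positive N1. C4, C9 and H9 are the three reacting atoms, and they form a three-membered ring at the saddle point.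

From this the forecaster reasoned that the step would be costly. It thought that the ring's delocalization would have to be paid for. It pictured the hydrogen crossing a breaking carbon-carbon bond with neither bond to hydrogen strong at the midpoint. It held that the product would lie high in energy, and it expected the methyl group to help only slightly. The forecaster concluded that the transition state should look like the product, with the carbon-carbon bond largely broken and the new bond to hydrogen clearly engaged though still stretched.

Now the calculation, geometry before energy. The ring bond starts from a C4-C9 distance of 1.43 Å at the reactant end of the path, and the old bond to hydrogen from a C9-H9 distance of 1.09 Å. The saddle point shows lengths of 1.49 Å for C4-H9 and 1.13 Å for C9-H9 and 2.03 Å for C4-C9 at the transition state. It has a single imaginary frequency of 1239i cm-1, and of the stretching of the three forming and breaking bonds in the imaginary mode, C4-H9 makes up 90%.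

How far have the bonds changed there? A convention is needed: bond orders are Wiberg bond orders in the IAO basis and charges are IAO charges, at B3LYP-D3(BJ)/def2-SVP. By that count, C4-C9 has made 45% of its change in bond order at the transition state, while C4-H9 has made 22% of its change in bond order and C9-H9 has made 25% of its change in bond order. Over the set, the three forming and breaking bonds have made 30% of their change in bond order on average. The calculation also finds that the path runs in one stage.

For the energies, energies are given in electronic energy at ωB97M-V/def2-TZVP//B3LYP-D3(BJ)/def2-SVP in the gas phase, unless something else is named, and a barrier is counted from the minimum at the reactant end of the path. The calculation gives a barrier of 102.5 kcal/mol in electronic energy above the minimum at the reactant end of the path at ωB97M-V/def2-TZVP//B3LYP-D3(BJ)/def2-SVP in the gas phase. The product end lies at a reaction energy of 62.8 kcal/mol in electronic energy between the minima at the two ends of the path at ωB97M-V/def2-TZVP//B3LYP-D3(BJ)/def2-SVP in the gas phase.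

Now the guesses, one at a time. On the new bond to hydrogen, the blind forecast of 1.40 Å for C4-H9 at the transition state came out 0.09 Å too short, which counts as a hit. On the ring bond, the forecast of 2.05 Å for C4-C9 came out 0.02 Å too long, which counts as a hit. On the look of the saddle point, the blind forecast that the transition state would be late does not hold: this is an early transition state. On the height of the climb, the blind forecast of 65.0 kcal/mol for the barrier in electronic energy above the minimum at the reactant end of the path at ωB97M-V/def2-TZVP//B3LYP-D3(BJ)/def2-SVP in the gas phase came out 37.5 kcal/mol too low.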